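The forecaster reasoned from the two structures alone. We put them on the board: `Br/[CH:5]=[CH:8]/[CH:1]=[CH2:4].O=C1CCC[C:6](Cl)=[CH:2]1>>O=C1CCC[C@@:6]2(Cl)[C@H:5](Br)[CH:8]=[CH:1][CH2:4][C@@H:2]12`. As drawn, from left to right, this step is a Diels-Alder reaction. Partner A is `[CH2:4]=[CH:1]/[CH:8]=[CH:5]/Br`, which bears C1, C4, C5 and C8, and partner B is `O=C1[CH:2]=[C:6](Cl)CCC1`, which bears C2 and C6.

Let us read the drawing slowly. C5 bears the bromine and C4 is a bare methylene end. On the other molecule C6 bears the chlorine, and C2 stands next to the carbonyl carbon. Two bonds form, C4-C2 and C5-C6, and a new six-membered ring closes onto the old one. C2-C6 drops to a single bond, and so do C4-C1 and C8-C5, while C1-C8 rises to a double bond. C6 ends up as a quaternary centre carrying the chlorine.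

The forecaster pictured both new bonds forming at one transition state. The forecaster reasoned that the carbonyl group would polarize C2-C6 and leave C6 as the electron-poor end. It reasoned that the bromine on C5 would leave C4 as the more nucleophilic end of partner A. Electronic preference alone would favour the bond to C6. But the forecaster judged that this bond would have to join two substituted carbons and build the quaternary centre. The forecaster concluded that this burden would outweigh the electronic preference. So C4-C2 should be the shorter forming bond at the transition state, and C5-C6 should be the longer one.

Next came the height of the climb. The forecaster thought that partner B would be an activated partner. It reasoned that the bromine, the chlorine, the quaternary centre and the lost conjugation would all push the barrier up. The forecaster guessed a figure for the barrier in electronic energy, counted from the separated molecules. The forecaster expected the transition state to be central on the path.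

Now we take the ruler to the saddle point. The calculation locates an exo structure with a single imaginary frequency of 512i cm-1. At the methylene end this structure has C4-C2 at 2.18 Å at the transition state. The forecast of 2.15 Å for C4-C2 proved 0.03 Å too short, which counts as a hit. At the carbon bearing the bromine we find C5-C6 at 2.31 Å. The forecast of 2.50 Å for C5-C6 proved 0.19 Å too long. The product gives the final values for comparison, with C4-C2 at 1.53 Å at the product end of the path and C5-C6 at 1.54 Å.

How far have the bonds come at the saddle point? We need a yardstick for that, and by bond order is meant the Wiberg bond order in the IAO basis, by charge the IAO charge, at B3LYP-D3(BJ)/def2-SVP. Following the path from end to end, along the path the bonds change in one stage. The new bonds carry a C4-C2 bond order of 0.38 at the transition state and a C5-C6 bond order of 0.34. The drawn double bonds stand at a C4-C1 bond order of 1.47, a C8-C5 bond order of 1.47 and a C2-C6 bond order of 1.39. Between the two double bonds of partner A, the drawn single bond has a C1-C8 bond order of 1.40. In terms of progress, C4-C2 has made 38% of its change in bond order, and C5-C6 has made 34% of its change in bond order. The two forming bonds have made 36% of their change in bond order on average. C4-C2 and C5-C6 are about equally far along at the transition state. The imaginary mode divides the motion as well: C4-C2 makes up 44% of the stretching of the two forming bonds in the imaginary mode, and C5-C6 makes up 56% of the stretching of the two forming bonds in the imaginary mode. The blind forecast that the transition state would be central does not hold: the saddle point is early.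

Which pair of frontier orbitals lies closer across the two partners? The gap from the HOMO of partner A to the LUMO of partner B at B3LYP-D3(BJ)/def2-SVP, 4.7 eV, is smaller than the gap from the HOMO of partner B to the LUMO of partner A at B3LYP-D3(BJ)/def2-SVP, 5.5 eV.

We turn to energies, and here the level is ωB97X-D/def2-TZVP//B3LYP-D3(BJ)/def2-SVP in the gas phase, energies are told in electronic energy and a barrier is measured from the separated molecules, save where something else is named. Looking at the two ends of the path, the calculation gives a -39.4 kcal/mol reaction energy between the separate, relaxed molecules of the two sides, in electronic energy at ωB97X-D/def2-TZVP//B3LYP-D3(BJ)/def2-SVP in the gas phase. To see what the climb is made of, we pull the two partners apart at the saddle point. The electronic distortion energy of partner A at B3LYP-D3(BJ)/def2-SVP in the gas phase, 21.4 kcal/mol, is larger than that of partner B, 15.3 kcal/mol. The 21.4 kcal/mol of electronic energy to distort partner A, the 15.3 kcal/mol of electronic energy to distort partner B and the electronic interaction energy of -19.6 kcal/mol between them add up to the barrier of 17.1 kcal/mol in electronic energy above the separated molecules at B3LYP-D3(BJ)/def2-SVP in the gas phase.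

Now the height itself, and we keep the geometries on the board untouched while we change the method. Level after level on the same structures (the saddle point and the minima on both sides, from B3LYP-D3(BJ)/def2-SVP), the barrier in electronic energy above the separated molecules in the gas phase reads 17.1 kcal/mol at B3LYP-D3(BJ)/def2-SVP, 31.8 kcal/mol at B3LYP/6-31G(d), 20.4 kcal/mol at M06-2X/6-31G(d), 15.6 kcal/mol at PBE0-D3(BJ)/def2-SVP and 26.6 kcal/mol at ωB97X-D/def2-TZVP. The blind forecast of 24.0 kcal/mol for the barrier in electronic energy above the separated molecules at ωB97X-D/def2-TZVP//B3LYP-D3(BJ)/def2-SVP in the gas phase proved 2.6 kcal/mol too low.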